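`C=C[N:9]=[N+:8]=[N-:4].C=CC(=O)[CH:6]=[CH2:3]`

The ring in which the bonds change holds five atoms at the saddle point: N9, N8 and N4 of the azide, with C6 and C3 of the alkene unit. The step is drawn as `C=C[N:9]=[N+:8]=[N-:4].C=CC(=O)[CH:6]=[CH2:3]>>C=CC(=O)[C@H:6]1[N:9](C=C)[N:8]=[N:4][CH2:3]1`.

The step drawn here, read from left to right, is a 1,3-dipolar cycloaddition of an azide to an alkene.

Which atoms join? N9 carries a vinyl group, and C6 carries the carbonyl group. N4 is the terminal nitrogen of the azide, and C3 is the methylene end of the double bond. In the product, N9-C6 and N4-C3 are the new bonds. N9-N8 drops to a single bond, and C6-C3 drops to a single bond. The second vinyl group, on the far side of the carbonyl carbon, stays as drawn.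

What shape does the saddle point have? It is s-trans: the oxygen of the carbonyl group on C6 stands on the side of its bond to C6 away from the double bond C6-C3.

Where was this structure found? The saddle point and the minima on both sides were optimised at B3LYP-D3(BJ)/def2-SVP in the gas phase, and each further level is a single point on those structures. How high is the barrier at the level of the optimisation? What do the other levels give for this saddle point, and how far do they stand from the first value?

The setting, unless another is named: electronic energy, B3LYP-D3(BJ)/def2-SVP, the gas phase, with a barrier measured from the separated molecules. For this saddle point the calculation arrives at a barrier that comes to 11.4 kcal/mol above the separated molecules, in electronic energy at B3LYP-D3(BJ)/def2-SVP in the gas phase.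

Next in the row comes B3LYP/def2-SVP, the same name with the dispersion term left off. Its single points yield a barrier that comes to 18.9 kcal/mol above the separated molecules, in electronic energy at B3LYP/def2-SVP//B3LYP-D3(BJ)/def2-SVP in the gas phase.

Then comes PBE0-D3(BJ)/def2-SVP, a different name with the dispersion term kept. Its single points yield a barrier that comes to 11.1 kcal/mol above the separated molecules, in electronic energy at PBE0-D3(BJ)/def2-SVP//B3LYP-D3(BJ)/def2-SVP in the gas phase.

What of the two ends of the step, the azide and the ketone on one side and the ring on the other? The level of the optimisation assigns a reaction energy of -29.3 kcal/mol between the separate, relaxed molecules of the two sides, in electronic energy at B3LYP-D3(BJ)/def2-SVP in the gas phase. The single points of the next level yield a reaction energy of -21.9 kcal/mol between the separate, relaxed molecules of the two sides, in electronic energy at B3LYP/def2-SVP//B3LYP-D3(BJ)/def2-SVP in the gas phase. Those of the third level yield a reaction energy of -37.2 kcal/mol between the separate, relaxed molecules of the two sides, in electronic energy at PBE0-D3(BJ)/def2-SVP//B3LYP-D3(BJ)/def2-SVP in the gas phase.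

How far, then, does each barrier stand from the level of the optimisation? Take the dispersion term to begin with: at B3LYP-D3(BJ)/def2-SVP, in electronic energy, the D3(BJ) dispersion term lowers the barrier, counted from the separated molecules, by 7.5 kcal/mol.

The third level remains. Set against B3LYP-D3(BJ)/def2-SVP, PBE0-D3(BJ)/def2-SVP//B3LYP-D3(BJ)/def2-SVP moves the barrier, counted from the separated molecules, by 0.3 kcal/mol: the two values count as about the same; both barriers are in electronic energy in the gas phase.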